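The question asks for the place of the transition state and the height of the barrier in the step `[F:1][C:2][F:4].CC(C)(C=O)[C:6]#[CH:3]>>CC(C)(C=O)[C:6]1=[CH:3][C:2]1([F:1])[F:4]`. The answer starts from the drawing. C2 carries the two fluorine atoms F1 and F4 and nothing else. C3 is the terminal carbon of the triple bond and carries one hydrogen. C6 is the other carbon of that triple bond, and it carries a quaternary carbon with two methyl groups and an aldehyde group. The two ends of the triple bond therefore differ: one holds a hydrogen, the other a carbon.

As drawn, from left to right, this step is an addition of a singlet carbene to an alkyne (a cyclopropene forms).

Two bonds form, C2-C3 and C2-C6. C2 is drawn with two bonds, both to fluorine; on the right it has four, two to fluorine and one each to C3 and C6. C3-C6 is drawn triple on the left and double on the right. C3 keeps its hydrogen and C6 keeps its bond to the quaternary carbon. The drawn product holds a three-membered ring with a carbon-carbon double bond in it. The aldehyde group and the methyl groups carry no labels, and the drawing changes nothing in them. The atoms to watch are therefore C2, C3 and C6.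

For the numbers that come, energies are given in electronic energy at B3LYP-D3(BJ)/def2-SVP in the gas phase and a barrier is counted from the complex of the two partners, unless something else is named. Likewise, the charges are IAO charges and the bond orders are of Wiberg's kind, in the IAO basis.

Where does the transition state lie? In the calculation, the transition state comes at 44% of the stretch of the path in which the bonds change. How far have the two forming bonds changed at that point? At the transition state the two forming bonds stand, on average, at 37% of their change in bond order; under 40% counts as early and over 60% as late, so it is early; the per cent of the stretch measures something else, the place on the way. How high does the barrier come out? The calculation arrives at a barrier that comes to 9.0 kcal/mol above the complex of the two partners, in electronic energy at B3LYP-D3(BJ)/def2-SVP in the gas phase. Beside it stands a barrier that comes to 14.4 kcal/mol above the complex of the two partners, in electronic energy at ωB97M-V/def2-TZVP//B3LYP-D3(BJ)/def2-SVP in the gas phase. The path runs in one stage.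

For C2 and its distances to C3 and C6, the point at 49% of the stretch of the path in which the bonds change has an electronic energy at B3LYP-D3(BJ)/def2-SVP in the gas phase of 8.6 kcal/mol above the complex of the two partners, with 2.46 Å for C2-C3 (bond order 0.43), 1.84 Å for C2-C6 (0.53). The same atoms C2, C3 and C6 are the ones to look at again, where the point at 100% of that stretch has an energy of -30.8 kcal/mol, with 1.68 Å for C2-C3 (bond order 0.89), 1.43 Å for C2-C6 (1.03).

The point at 100% of that stretch is not the path's end: its energy stands 23.1 kcal/mol above the minimum at the product end of the path. The step has a -53.9 kcal/mol reaction energy between the minima at the two ends of the path, in electronic energy at B3LYP-D3(BJ)/def2-SVP in the gas phase.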